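On the alcohol `[OH:5][CH2:4]C(F)F`, the carbon C4 carries the oxygen O5 with its hydrogen H5, a hydrogen H4, and next door a difluoromethyl group. On the imine `CC/[CH:7]=[N:1]/c1ccccc1`, the carbon C7 carries an ethyl group and the nitrogen N1 carries a phenyl ring. The step as drawn is `FC(F)[CH2:4][OH:5].CC/[CH:7]=[N:1]/c1ccccc1>>FC(F)[CH:4]=[O:5].CC[CH2:7][NH:1]c1ccccc1`. The step drawn here, read from left to right, is an uncatalysed transfer of two hydrogens from an alcohol to an imine.

H4 must move from C4 to C7, and H5 from O5 to N1. H4-C7 and H5-N1 form, while H4-C4 and O5-H5 break. C4-O5 rises to a double bond and C7-N1 drops to a single bond.

The forecaster pictured O5, H5, N1, C7, H4 and C4 in one cyclic arrangement with no intermediate. Both hydrogens should move in the same event, so the forecaster expected one transition state and one stage. The forecaster reasoned that a thermal double transfer between neutral partners with no catalyst would require reorganising two bonds at once. It reasoned that H4 would be shared between C4 and C7 at the saddle. The forecaster concluded that breaking H4-C4 and forming H4-C7 would be a single coupled motion, with neither bond changing clearly ahead of the other. The forecaster judged the overall reaction to be roughly balanced. It reasoned that the gain from reducing the carbon-nitrogen double bond would be offset by the cost of forming an aldehyde with a difluoromethyl group. It concluded that the transition state should sit near the middle of the path.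

Now the path itself, from the reactant end. In what follows, energies are given in electronic energy at B3LYP-D3(BJ)/def2-SVP in the gas phase and a barrier is counted from the complex of the two partners, unless something else is named. Also, by bond order is meant the Wiberg bond order in the IAO basis. Look at the bonds to H5 and H4: at 5% of the stretch of the path in which the bonds change, the electronic energy at B3LYP-D3(BJ)/def2-SVP in the gas phase is 15.1 kcal/mol above the complex of the two partners, with H4-C7 at 1.85 Å (bond order 0.06), H5-N1 at 1.59 Å (0.17), H4-C4 at 1.10 Å (0.88), O5-H5 at 1.00 Å (0.70).

Where does the transition state lie? The transition state comes at 44% of the stretch of the path in which the bonds change. The blind forecast that the transition state would be central holds: at the transition state the four forming and breaking bonds stand, on average, at 53% of their change in bond order; under 40% counts as early and over 60% as late, so it is central; the per cent of the stretch measures something else, the place on the way.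

How high is the climb? The calculation gives a barrier that comes to 36.5 kcal/mol in electronic energy above the complex of the two partners at ωB97M-V/def2-TZVP//B3LYP-D3(BJ)/def2-SVP in the gas phase. The path itself carries a barrier that comes to 30.7 kcal/mol in electronic energy above the complex of the two partners at B3LYP-D3(BJ)/def2-SVP in the gas phase. The blind forecast of 38.0 kcal/mol for the barrier in electronic energy above the complex of the two partners at B3LYP-D3(BJ)/def2-SVP in the gas phase lies 7.3 kcal/mol over the calculated value.

Do the bonds change together or one after the other? Along the path H5-N1 changes before H4-C4. H5-N1 is half changed at 35% of the stretch of the path in which the bonds change, and H4-C4 is half changed at 51% of that stretch. On the pair of bonds at H4, the blind forecast that the two bonds would change together along the path is left without a verdict here. The forecast that the path would run in one stage holds: along the path the bonds change in one stage.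

Look next at H4-C7 and O5-H5: at 75% of the stretch of the path in which the bonds change, the electronic energy at B3LYP-D3(BJ)/def2-SVP in the gas phase is 18.0 kcal/mol above the complex of the two partners, with H4-C7 at 1.14 Å (bond order 0.79), H5-N1 at 1.02 Å (0.83), H4-C4 at 1.72 Å (0.12), O5-H5 at 1.71 Å (0.07). The point at 75% of that stretch is not the path's end: its energy stands 15.3 kcal/mol above the minimum at the product end of the path. The calculation gives a reaction energy that comes to 2.7 kcal/mol in electronic energy between the minima at the two ends of the path at B3LYP-D3(BJ)/def2-SVP in the gas phase.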